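What can be read off the drawn structures? In `[CH2:3]=[CH:2][O:9][CH2:7]/[CH:4]=[CH:5]\c1ccc(C)cc1` a 4-methylphenyl ring sits directly on C5. In `[CH2:3]=[CH:2][O:9][CH2:7]/[CH:4]=[CH:5]\CC#N` a cyanomethyl group sits on that same atom, with a methylene between C5 and the cyano group. The remaining chain is shared: C5 is doubly bonded to C4, C4 is joined to C7, C7 to O9 and O9 to C2, and C2 is doubly bonded to C3. In each reaction C3-C5 forms and O9-C7 breaks. C2-O9 and C7-C4 rise to double bonds, while C3-C2 and C4-C5 drop to single bonds. The products are the aldehydes `C=C[C@@H](CC=O)c1ccc(C)cc1` and `C=C[C@@H](CC#N)CC=O`. The varied group stands on an atom that gains a bond.

What should that change do to the barrier? The forecaster reasoned that O9-C7 would break ahead of C3-C5 and leave partial positive charge over C5, C4 and C7. The forecaster expected the pull of the cyanomethyl group to reach C5 only weakly through the methylene. It reasoned that the 4-methylphenyl ring would delocalize the charge at C5 through its pi system. The forecaster judged that this help would outweigh the lost conjugation between ring and double bond. The forecaster concluded that the 4-methylphenyl member would have the lower barrier, and it guessed a size for the gap. Barriers are counted from the reactant at its lowest located minimum; unless something else is named they are given in electronic energy, in the gas phase, at ωB97M-V/def2-TZVP//B3LYP-D3(BJ)/def2-SVP. The blind forecast that the 4-methylphenyl member would have the lower barrier does not hold: the barrier in electronic energy above the reactant at its lowest located minimum at ωB97M-V/def2-TZVP//B3LYP-D3(BJ)/def2-SVP in the gas phase for the cyanomethyl member, 33.3 kcal/mol, is lower than that for the 4-methylphenyl member, 35.9 kcal/mol. The barrier in electronic energy above the reactant at its lowest located minimum at ωB97M-V/def2-TZVP//B3LYP-D3(BJ)/def2-SVP in the gas phase of the 4-methylphenyl member lies 2.6 kcal/mol above that of the cyanomethyl member. On the size of the gap, the blind forecast of 2.0 kcal/mol for the gap by which the 4-methylphenyl member would lie below the other, both barriers taken in electronic energy above the reactant at its lowest located minimum at ωB97M-V/def2-TZVP//B3LYP-D3(BJ)/def2-SVP in the gas phase, came out 4.6 kcal/mol too large.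

A barrier is one number, and the structure at its top still has to be examined. The group stands on C5. The bond to ask about next is C3-C5. How long is it at each transition state? C3-C5 at the transition state of the cyanomethyl member, 2.36 Å, is shorter than that bond at the transition state of the 4-methylphenyl member, 2.42 Å. A distance is one measure, and a sceptic wants a second. By bond order is meant the Wiberg bond order in the IAO basis, at B3LYP-D3(BJ)/def2-SVP. On that measure, the share of its change in bond order that C3-C5 has made at the transition state of the cyanomethyl member, 31%, and that at the transition state of the 4-methylphenyl member, 29%, are about the same.

Now the breaking bond. O9-C7 at the transition state of the 4-methylphenyl member, 1.99 Å, is longer than that bond at the transition state of the cyanomethyl member, 1.91 Å. In terms of bond order, the share of its change in bond order that O9-C7 has made at the transition state of the cyanomethyl member, 54%, is smaller than that at the transition state of the 4-methylphenyl member, 60%. Which of the two bonds has moved on within each member? O9-C7 is further along than C3-C5 at the transition state of the 4-methylphenyl member, and O9-C7 is further along than C3-C5 at the transition state of the cyanomethyl member. Where does the saddle point sit on the path? The transition state is central in both members.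

Where does each reaction end? The reaction energy in electronic energy between the separate, relaxed molecules of the two sides at ωB97M-V/def2-TZVP//B3LYP-D3(BJ)/def2-SVP in the gas phase for the cyanomethyl member, -19.7 kcal/mol, is lower than that for the 4-methylphenyl member, -13.9 kcal/mol. What does the level used for the geometries give for the same two barriers? The barrier in electronic energy above the reactant at its lowest located minimum at B3LYP-D3(BJ)/def2-SVP in the gas phase for the cyanomethyl member, 27.8 kcal/mol, is lower than that for the 4-methylphenyl member, 30.3 kcal/mol.

Does the C3-C5 distance at the transition state go along with the barrier here?

In this pair the lower barrier in electronic energy above the reactant at its lowest located minimum at ωB97M-V/def2-TZVP//B3LYP-D3(BJ)/def2-SVP in the gas phase goes with the shorter C3-C5 distance at the transition state.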